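`C[CH:9]=[N+:5]=[N-:7].CC(C)[C:6]#[CH:3]>>CC(C)[C:6]1=[CH:3][N:7]=[N:5][C@H:9]1C`

`[CH2:9]=[N+:5]=[N-:7].CC(C)[C:6]#[CH:3]>>CC(C)[C:6]1=[CH:3][N:7]=[N:5][CH2:9]1`

As drawn, from left to right, either reaction is a 1,3-dipolar cycloaddition of a diazo compound to an alkyne.

One group separates the two structures: the methyl member has a methyl group on C9, where the hydrogen member has a hydrogen. C9 is itself a reacting atom, one that gains a bond. The methyl member starts from diazoethane, the hydrogen member from diazomethane; in each, N5 stands between C9 and the end nitrogen N7, with a formal positive charge on N5 and a formal negative charge on N7. The partner in both is the same terminal alkyne: C6 bears an isopropyl group, C3 a hydrogen, and a triple bond joins them. In both reactions two bonds form, C9-C6 and N7-C3. C9-N5 drops to a single bond and C6-C3 drops to a double bond; no bond breaks outright. Each product is a ring of five atoms, C9, C6, C3, N7 and N5, with the isopropyl group on C6. In the methyl member's product C9 bears the methyl group and one hydrogen, in the hydrogen member's product two hydrogens.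

The energies at both levels rest on the geometries optimised at B3LYP-D3(BJ)/def2-SVP; a gap is called only where it is larger than 1.0 kcal/mol; a barrier means, for both members, the height above the separated molecules; the barriers are told in electronic energy, in the gas phase. At B3LYP/def2-SVP one finds a barrier of 20.1 kcal/mol for the methyl member and of 20.4 kcal/mol for the hydrogen member, a gap of 0.3 kcal/mol: too close to call. At B3LYP-D3(BJ)/def2-SVP the calculation gives 13.2 kcal/mol for the methyl member and 14.9 kcal/mol for the hydrogen member: the two lie 1.7 kcal/mol apart, and the methyl member has the lower barrier. The change from B3LYP/def2-SVP to B3LYP-D3(BJ)/def2-SVP moves the methyl member's barrier by -6.9 kcal/mol and the hydrogen member's by -5.5 kcal/mol; the hydrogen member's barrier less the methyl member's makes a gap of +0.3 kcal/mol before the change and of +1.7 kcal/mol after, a move of 1.4 kcal/mol. Among 327 counted pairs that 313 reactions of the class form, a single barrier moves by a median of 6.9 kcal/mol, the gap of a pair by a median of 0.7 kcal/mol, signs left aside; eight of ten gaps keep within 1.8 kcal/mol; among the 238 pairs with a called gap at B3LYP/def2-SVP the order is the same at B3LYP-D3(BJ)/def2-SVP for 184, the other way round for 11 and too close to call for 43; this pair is one of those counted. As for a further pair of this class, the gap at B3LYP/def2-SVP carries over to B3LYP-D3(BJ)/def2-SVP as it is, within 1.8 kcal/mol in eight cases of ten; the barriers themselves move at least twice as far: 6.9 kcal/mol in the median against 0.7 kcal/mol; these numbers leave aside how near either level comes to the truth. This pair's own move of the gap, 1.4 kcal/mol, lies within the 1.8 kcal/mol of eight in ten; the order of the two is too close to call at B3LYP/def2-SVP and called at B3LYP-D3(BJ)/def2-SVP, with the methyl member the lower.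

How often such an estimate holds was counted on some computed cases of the class; for further cases it may hold less often.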